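`CC(C)/[CH:9]=[CH:7]/[CH2:8][SiH2:1]C>>CC(C)[C@@H:9]([SiH2:1]C)[CH:7]=[CH2:8]`

`C[SiH2:1][CH2:8]/[CH:7]=[CH:9]/c1ccc(F)cc1>>C[SiH2:1][C@H:9](c1ccc(F)cc1)[CH:7]=[CH2:8]`

The two reactions shown share their class: either one, taken from left to right as drawn, is a 1,3-silyl shift of an allylsilane.

The single change between the two structures is the group on C9: an isopropyl group in the isopropyl member, a 4-fluorophenyl group in the 4-fluorophenyl member. On the left-hand side of each reaction stands an open-chain allylsilane. Its silicon, Si1, carries one methyl group and two hydrogens and is bonded to the methylene carbon C8; C8 is joined to C7, and C7 is joined to C9 by a trans double bond. On the right-hand side stands an isomer of that molecule, in which Si1 is bonded to C9, and C8 is the terminal methylene carbon of a vinyl group attached to C9 through C7. In both reactions the right-hand side has the Si1-C9 bond, which the left-hand side lacks, and the Si1-C8 bond is gone. C7-C9 drops to a single bond, and C8-C7 rises to a double bond. On the left-hand side the changed group stands directly on an atom whose bonds change: C9, an alkene carbon, one bond from C7 and two from C8. On the right-hand side it stands on that same atom, which here is a saturated carbon bearing Si1, C7 and one hydrogen.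

The level B3LYP-D3(BJ)/def2-SVP and the gas phase are common to the four reaction energies; one definition serves both members: right-hand side less left-hand side, taken between the reactant and the product, each at its lowest located minimum; structures are not part of the comparison: reactants and products are those of B3LYP-D3(BJ)/def2-SVP, and so are the harmonic frequencies; reaction energies are ranked with their signs, the more negative being the lower, and not ranked at 1.0 kcal/mol or less apart; a molecule's zero-point-corrected energy takes in, beside the electronic energy, the energy that its harmonic vibrations keep at absolute zero. For the reaction energy in electronic energy the calculation returns 3.4 kcal/mol for the isopropyl member and 6.2 kcal/mol for the 4-fluorophenyl member; the difference comes to 2.8 kcal/mol, and the lower value belongs to the isopropyl member. In the zero-point-corrected energy the isopropyl member shows a reaction energy of 3.5 kcal/mol, the 4-fluorophenyl member one of 6.0 kcal/mol: the isopropyl member is lower in reaction energy by 2.5 kcal/mol. Run the 4-fluorophenyl member's reaction forwards and the isopropyl member's backwards, on paper: the energy of that exchange is the 4-fluorophenyl member's reaction energy less the isopropyl member's. The step from electronic energy to the zero-point-corrected energy changes the reaction energy of the isopropyl member by +0.1 kcal/mol and that of the 4-fluorophenyl member by -0.2 kcal/mol; the difference between the two changes by 0.3 kcal/mol, from +2.8 kcal/mol to +2.5 kcal/mol. For this class the count runs over 241 pairs, which draw on 183 reactions: a pair's difference changes by a median of 0.2 kcal/mol, against 0.2 kcal/mol for a reaction energy alone, both as sizes; in eight pairs out of ten the change is 0.3 kcal/mol or less; a lower member can be named in electronic energy in 133 pairs: in the zero-point-corrected energy the same member is lower in 120, the other in none, and the call is too close in 13; this pair is part of that count. In the case of one more pair from this class, carry the difference in electronic energy over unchanged; eight times out of ten the difference in the zero-point-corrected energy lies within 0.3 kcal/mol of that; the ranking is kept in 120 of 133 ranked pairs; single reaction energies are shifted no more than differences in this class: 0.2 kcal/mol against 0.2 kcal/mol in the median; agreement between the two settings is counted; the accuracy of the harmonic treatment is a separate matter. The rule, applied to this pair, misses by 0.3 kcal/mol, within the 0.3 kcal/mol allowed; the ranking is the same both times: the isopropyl member lies lower in electronic energy and in the zero-point-corrected energy.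

How often such an estimate holds was counted on some computed cases of the class; for further cases it may hold less often.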